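`C=[C:4]([C:8](C)=O)[CH3:2]`

What stays the same, I note before anything else. Both reactants carry a terminal methylene on C4, a methyl group whose carbon is C2 and whose reacting hydrogen is H2, and a carbonyl carbon C8 bonded to C4. Both give `C=[C:4]=[CH2:2]` as one product. In both, C8-H2 forms, C2-H2 breaks, and the bond between C4 and C8 breaks. At the transition state the reacting atoms form a ring of four atoms: C2, H2, C8, C4.

Now the one change. It sits on C8. In `C=[C:4]([CH3:2])[C:8](C)=O` C8 carries a methyl group; in `C=[C:4]([CH3:2])[CH:8]=O` it carries a hydrogen. C8 is an atom that gains one bond and gives up another. The carbonyl fragment comes off as `CC=O` in the methyl member and as `C=O` in the hydrogen member.

My questions. What does the group on C8 do to the barrier? How far has each changing bond come at the saddle point? Where does each reaction energy stand?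

I need a convention before any energy: barriers are counted from the reactant as the data set optimised it on its own; unless something else is named they are given in electronic energy, in the gas phase, at B3LYP-D3/TZVP. The energies are the RGD1 data set's own, at B3LYP-D3/TZVP; the set assigned each saddle point to its reaction with a trained classifier and reports no path followed from any of them at a DFT level; bond orders and charges are ours, at B3LYP-D3(BJ)/def2-SVP on the data set's geometries.

The barrier comes next: going from the hydrogen member to the methyl member raises the barrier in electronic energy at B3LYP-D3/TZVP in the gas phase (above the reactant as the data set optimised it on its own) by 2.0 kcal/mol, from 94.3 kcal/mol to 96.3 kcal/mol.

Now the saddle points. I fix one definition: by bond order is meant the Wiberg bond order in the IAO basis, at B3LYP-D3(BJ)/def2-SVP on the data set's geometries.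

The group stands on C8. I ask about the carbon-carbon bond that C8 gives up. Side by side, the share of its change in bond order that C4-C8 has made at the transition state of the hydrogen member, 27%, is smaller than the share of its change in bond order that C8-C4 has made at the transition state of the methyl member, 33%.

How does that bond stand against the two bonds to H2? I take the methyl member: at the transition state of the methyl member, C8-H2 is further along than C8-C4, and C2-H2 is further along than C8-C4 at the transition state of the methyl member. I turn to the hydrogen member: at the transition state of the hydrogen member, C8-H2 is further along than C4-C8, and at the transition state of the hydrogen member, C4-C8 is less advanced than C2-H2.

What of the remaining measures at the saddle point? The calculation finds that the two members are about the same in the mean share of their change in bond order that the three forming and breaking bonds have made, the share of its change in bond order that C8-H2 has made, the share of its change in bond order that C2-H2 has made and the synchronicity, all at the transition state.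

On the position of the saddle point, the transition state is late in both members.

One question is left, the energy of the product side. Computed for both, the reaction energy in electronic energy at B3LYP-D3/TZVP in the gas phase (between the molecules of the two sides, each as the data set optimised it on its own) for the methyl member, 40.2 kcal/mol, is lower than that for the hydrogen member, 44.9 kcal/mol.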